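`CC[C:10](=[C:4]=[O:2])[C:5](C)=[O:6].[CH:8]#[CH:3]>>CC[c:10]1[c:4](=[O:2])[cH:3][cH:8][o:6][c:5]1C`

`CCC[C:10](=[C:4]=[O:2])[C:5](C)=[O:6].[CH:8]#[CH:3]>>CCC[c:10]1[c:4](=[O:2])[cH:3][cH:8][o:6][c:5]1C`

Taken from left to right as drawn, each of the two reactions is a [4+2] cycloaddition of an alpha-oxoketene with an alkyne to a 4H-pyran-4-one.

Same in both: the left-hand side is two molecules, an alkyne with C8 and C3 joined by a triple bond, and an alpha-oxoketene. In that ketene, C10 is double-bonded to C4, C4 is double-bonded to O2, and C10 also carries C5, a carbon with a methyl group and a double bond to O6. The right-hand side is one molecule with a six-membered ring, running O6, C5, C10, C4, C3, C8 and back to O6, with O2 outside the ring on C4. Two new bonds, the same for both members: O6-C8 forms and C4-C3 forms. Nothing breaks as drawn: every atom pair bonded on the left is still bonded on the right. In the drawn ring, C5-C10 rises to a double bond, while O6-C5 and C10-C4 each drop to a single bond. C8-C3, triple on the left, is double on the right. The one changed group: the ethyl member has an ethyl group on C10, the propyl member a propyl group. On both sides that group sits directly on C10, an atom whose bonds change, and C10 is next to C4, which takes a new partner.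

Right-hand side less left-hand side, taken between the separate, relaxed molecules of the two sides: that is either member's reaction energy; structures are not part of the comparison: reactants and products are those of B3LYP-D3(BJ)/def2-SVP, and so are the harmonic frequencies; a difference of 1.0 kcal/mol or less is too close to call; above that, the lower reaction energy is the more negative or less positive one; the reaction energies compared come from the single level B3LYP-D3(BJ)/def2-SVP, for the gas phase; free energy is meant at 298.15 K, with each molecule as an ideal gas at 1 atm; both reactions join two molecules into one; the entropy lost with the free motion of two molecules enters only the free energy, with a plus sign.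

The ethyl member's reaction energy in electronic energy amounts to -65.9 kcal/mol, the propyl member's to -65.8 kcal/mol, 0.1 kcal/mol from each other: no lower member is named.

The reaction energies in free energy are -48.0 kcal/mol (the ethyl member) and -46.9 kcal/mol (the propyl member); the difference comes to 1.1 kcal/mol, and the lower value belongs to the ethyl member.

The difference, the propyl member's reaction energy less the ethyl member's, is itself a reaction energy: that of a formal exchange, the propyl member's reaction run forwards and the ethyl member's run backwards.

On going from electronic energy to free energy the reaction energy of the ethyl member shifts by +17.9 kcal/mol, the one of the propyl member by +18.9 kcal/mol; the difference was +0.1 kcal/mol and becomes +1.1 kcal/mol: a change of 1.0 kcal/mol.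

Within the class (333 counted pairs from 229 reactions), the median sizes are 18.8 kcal/mol for the shift of a reaction energy and 0.5 kcal/mol for the change of a difference; in eight pairs out of ten the change stays at 1.1 kcal/mol or less; 217 pairs can be ranked in electronic energy, and in free energy the ranking is unchanged in 201, reversed in none and lost, as too close, in 16; the pairs counted for the class include this pair.

Given a further pair from this class, no correction is applied: the difference in electronic energy is taken over in free energy, and eight times out of ten that misses by 1.1 kcal/mol or less; the lower member stays the lower in 201 of 217 pairs that can be ranked; for a single reaction energy the median shift is 18.8 kcal/mol: at least twice a difference's 0.5 kcal/mol; the 1.1 kcal/mol reflects how the differences scatter, not how accurate the harmonic treatment is.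

The rule, applied to this pair, misses by 1.0 kcal/mol, within the 1.1 kcal/mol allowed; no ranking can be given in electronic energy; in free energy the ethyl member is the lower.

How often such an estimate holds was counted on some computed cases of the class; for further cases it may hold less often.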